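At the reactant end of the path two separate molecules are present, and the step as drawn is `Br[C:3]#[N+:4][O-:1].O=C(C(F)(F)F)[C:9]1=[CH:6]CCC1>>O=C(C(F)(F)F)[C@:9]12CCC[C@H:6]1[O:1][N:4]=[C:3]2Br`. The step drawn here, read from left to right, is a 1,3-dipolar cycloaddition of a nitrile oxide to an alkene. In `[O-:1][N+:4]#[C:3]Br` a chain runs from the bromine through C3 and N4 to O1: C3-N4 is drawn as a triple bond, N4 carries a formal positive charge and O1 a formal negative charge. In `O=C([C:9]1=[CH:6]CCC1)C(F)(F)F` the double bond lies inside a ring of five carbons. Of its two alkene carbons, C9 carries the trifluoroacetyl group and C6 carries a hydrogen. The product side joins C3 to C9 and O1 to C6, so two bonds form, and a new ring closes through C3, C9, C6, O1 and N4. C9-C6 drops to a single bond, and C3-N4 is drawn there as a double bond, with the bromine still on C3. C9 then has four carbon neighbours: C3, C6, a ring methylene and the carbonyl carbon of the trifluoroacetyl group.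

What lies between the two sides of the drawing has to come from the calculation. The level is B3LYP-D3(BJ)/def2-SVP in the gas phase, the energies are given in electronic energy and a barrier is counted from the complex of the two partners, unless something else is named. By bond order is meant the Wiberg bond order in the IAO basis. Attention belongs on the pairs C3 with C9 and O1 with C6. 4% of the way along the stretch of the path in which the bonds change, the electronic energy at B3LYP-D3(BJ)/def2-SVP in the gas phase lies 6.0 kcal/mol above the complex of the two partners; C3-C9 measures 2.64 Å (bond order 0.05), O1-C6 measures 2.49 Å (0.08).

Where on the path does the transition state lie? 32% of the stretch of the path in which the bonds change lies before the transition state. Judged by how far the bond changes have come at the transition state, 24% on average (under 40% early, over 60% late), the transition state is early; the per cent of the stretch says where it lies on the way, which is another measure. In the calculation the climb to that saddle point comes out as a 10.4 kcal/mol barrier above the complex of the two partners, in electronic energy at B3LYP-D3(BJ)/def2-SVP in the gas phase. Beside it stands a 13.1 kcal/mol barrier above the complex of the two partners, in electronic energy at ωB97M-V/def2-TZVP//B3LYP-D3(BJ)/def2-SVP in the gas phase. At the saddle point the reacting atoms form a ring of five atoms, and the carbonyl group on C9 is s-trans: its oxygen lies on the side of its bond to C9 away from the double bond C9-C6.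

How do C3-C9 and O1-C6 run against each other: together, or one after the other? Along the path O1-C6 and C3-C9 change together. O1-C6 reaches half of its change at 52% of the stretch of the path in which the bonds change, and C3-C9 reaches half of its change at 54% of that stretch. At the saddle point itself, O1-C6 and C3-C9 are about equally far along at the transition state. Along the path the bonds change in one stage.

Now C3 with C9 and O1 with C6 once more, on the product side of the saddle point. 98% of the way along the stretch of the path in which the bonds change, the electronic energy at B3LYP-D3(BJ)/def2-SVP in the gas phase lies 31.0 kcal/mol below the complex of the two partners; C3-C9 measures 1.61 Å (bond order 0.90), O1-C6 measures 1.56 Å (0.85). The path goes on beyond the point at 98% of that stretch: the energy there is still 7.6 kcal/mol above the minimum at the product end of the path. The calculation gives a -38.6 kcal/mol reaction energy between the minima at the two ends of the path, in electronic energy at B3LYP-D3(BJ)/def2-SVP in the gas phase. B3LYP-D3(BJ)/def2-SVP puts this step's reaction energy too high: on the same geometries ωB97M-V/def2-TZVP gives -47.8 kcal/mol.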